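What does this acetyl-bearing ketene turn into, bond by bond, and what is the step worth in energy?

Let us take it slowly, and begin with the groups at the reacting atoms in `CC(=O)[C:2](/[CH:6]=[CH:1]\[CH:9]=[CH:3]\C)=[C:5]=O>>CC(=O)[C:2]1=[CH:6][CH:1]=[CH:9][C@@H:3](C)[C:5]1=O`. As drawn, from left to right, this step is a six-electron ring closure of a dienylketene to a cyclohexa-2,4-dienone. On the left stands one open-chain molecule, a ketene in which C5 carries the ketene oxygen and is doubly bonded to C2. An acetyl group sits on C2, the atom next to C5. The other end of the chain is C3, which carries a methyl group and one hydrogen. On the right stands again one molecule, a six-membered ring ketone built from C2, C6, C1, C9, C3 and C5, with C5 as its ketone carbon, the acetyl group on C2 and the methyl group on C3. The one new bond is C5-C3, which closes the ring, and no bond breaks. C2-C6 rises to a double bond, and so does C1-C9. C5-C2 drops to a single bond, as do C6-C1 and C9-C3. In the product C3 is a stereocentre, drawn with one configuration.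

The class is one in which one molecule becomes another; both reaction energies are taken between the reactant and the product, each at its lowest located minimum, the reactant side's energy being taken off the product side's; the level is B3LYP-D3(BJ)/def2-SVP in the gas phase, for geometries and harmonic frequencies too; 298.15 K, every species an ideal gas at 1 atm. For this step the calculation gives a reaction energy of -20.8 kcal/mol in electronic energy and of -16.9 kcal/mol in free energy: its correction is +3.9 kcal/mol. Of this correction +1.0 kcal/mol is zero-point energy and thermal enthalpy and +2.9 kcal/mol the entropy term. Over all 14,077 computed steps in which one molecule becomes another, whatever their class, none larger than 26 non-hydrogen atoms, the corrections centre on a median of 0.0 kcal/mol, with four in five between -1.7 kcal/mol and +2.8 kcal/mol; so a step of no known class is estimated by its electronic reaction energy unchanged, with 2.8 kcal/mol as the margin. For the 127 steps counted in this class alone the correction has a median of +3.4 kcal/mol and spans +2.6 kcal/mol to +4.3 kcal/mol in four cases of five; the step told here stands inside that range. The class's rule gives a further step's reaction energy in free energy as its electronic reaction energy plus 3.4 kcal/mol, give or take 0.9 kcal/mol, as far as that range reaches from the median; what the margin covers is the correction's spread, not the error of a reaction energy. Worked on this step, the rule by the count of molecules keeps -20.8 kcal/mol; computed: -16.9 kcal/mol; 3.9 kcal/mol apart, outside the count's margin of 2.8 kcal/mol. With the class's median instead, -20.8 kcal/mol plus 3.4 kcal/mol makes -17.4 kcal/mol, 0.5 kcal/mol away from the computed -16.9 kcal/mol, inside the class's margin of 0.9 kcal/mol; here the class's rule comes nearer.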